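`CC(=O)[C:4]1=[CH:1][CH2:5][CH:7]=[C:11](C)[CH2:6]1`

The acetyl group on C4 and the methyl group on C11 stand on the two ring neighbours of C6, one of the carbons that give up hydrogen in `CC(=O)[C:4]1=[CH:1][CH2:5][CH:7]=[C:11](C)[CH2:6]1>>CC(=O)[c:4]1[cH:1][cH:5][cH:7][c:11](C)[cH:6]1.[H][H]`. As drawn, from left to right, this step is a loss of dihydrogen from a cyclohexa-1,4-diene to an arene.

What are the molecules on each side? On the left stands the diene `CC(=O)C1=CCC=C(C)C1`, a six-membered carbon ring that carries both groups. On the right stand the arene `CC(=O)c1cccc(C)c1`, a benzene ring with an acetyl and a methyl substituent, and dihydrogen `[H][H]`.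

Which bonds are new and which are gone? H5-H6 is the new bond, and it joins one hydrogen from each of two ring carbons. H5-C5 and C6-H6 are lost.

What do the reacting carbons carry? C5 and C6 are ring methylene carbons, each with two hydrogens on the left and one on the right. C5 stands between C1 and C7, which each carry one hydrogen and no group. Two ring atoms separate C5 from C6 along either path: C1 and C4 on one, C7 and C11 on the other.

What becomes of the ring bonds? C1-C4 and C11-C7 are double bonds on the left and ring bonds of the arene on the right. C5-C1, C5-C7, C4-C6 and C6-C11 are single on the left and gain double-bond character in the arene.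

The comparison is of electronic energies in the gas phase; each reaction energy is taken between the separate, relaxed molecules of the two sides; the two levels differ in how the energy is computed, not in the structures: the geometries are those of B3LYP-D3(BJ)/def2-SVP. This step's reaction energy is -0.3 kcal/mol at B3LYP/def2-SVP and 1.0 kcal/mol at B3LYP-D3(BJ)/def2-SVP: a shift of +1.3 kcal/mol; so the reaction energy changes sign with the level. In this class, with 117 steps counted, shifts run from +1.2 kcal/mol to +1.9 kcal/mol in eight cases of ten, with a median of +1.3 kcal/mol; this step, one of those counted, lies inside that span. For a further step in this class, add 1.3 kcal/mol to the value at B3LYP/def2-SVP, and the result estimates that step's reaction energy at B3LYP-D3(BJ)/def2-SVP, allowing 0.6 kcal/mol, as far as that span reaches from the median; that margin is on the change of level alone. On this step -0.3 kcal/mol plus 1.3 kcal/mol gives 1.0 kcal/mol, which is the value computed at B3LYP-D3(BJ)/def2-SVP to the tenth.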